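In this case the groups on the reacting atoms can be read straight from the drawing. In the azide `CC(C)[N:8]=[N+:2]=[N-:6]`, the isopropyl group sits on N8, and the chain continues through N2, which carries the formal positive charge, to N6, which carries the formal negative charge and bears no substituent. In the alkyne `C1COC([C:3]#[CH:5])O1`, C3 and C5 are joined by the triple bond. C5 bears a hydrogen atom, and C3 bears a ring carbon flanked by two oxygen atoms. That ring has five members, three of them carbon and two of them oxygen.

The step as drawn is `CC(C)[N:8]=[N+:2]=[N-:6].C1COC([C:3]#[CH:5])O1>>CC(C)[n:8]1[n:2][n:6][cH:5][c:3]1C1OCCO1`. As drawn, from left to right, this step is a 1,3-dipolar cycloaddition of an azide to an alkyne.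

Two bonds form. N8-C3 joins the nitrogen bearing the isopropyl group to the carbon bearing the oxygen ring, and N6-C5 joins the unsubstituted end of the azide to the carbon bearing hydrogen. The product `CC(C)[n:8]1[n:2][n:6][cH:5][c:3]1C1OCCO1` has a new ring running through N8, N2, N6, C5 and C3, with the isopropyl group and the oxygen ring on neighbouring atoms of it. C3-C5, a triple bond on the left, lies in that ring on the right, as do N8-N2 and N2-N6, both drawn double on the left.

Open are the height of the barrier, the place of the transition state on the path, and the distances between the reacting atoms along it. Along the path, charges are IAO charges and bond orders are Wiberg bond orders in the IAO basis. What follows is electronic energy at B3LYP-D3(BJ)/def2-SVP in the gas phase, with each barrier counted from the complex of the two partners, wherever nothing else is named.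

What separates N8 from C3, and N6 from C5, at a point on the climb? The point at 25% of the stretch of the path in which the bonds change has an electronic energy at B3LYP-D3(BJ)/def2-SVP in the gas phase of 16.8 kcal/mol above the complex of the two partners, with 2.24 Å for N8-C3 (bond order 0.21), 2.24 Å for N6-C5 (0.24).

Where does the transition state lie? The transition state lies at 31% of the stretch of the path in which the bonds change.

How high does the path stand there? The calculation gives a barrier of 17.3 kcal/mol in electronic energy above the complex of the two partners at B3LYP-D3(BJ)/def2-SVP in the gas phase. Beside it stands a barrier of 21.3 kcal/mol in electronic energy above the complex of the two partners at ωB97M-V/def2-TZVP//B3LYP-D3(BJ)/def2-SVP in the gas phase.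

How far along their change do the two forming bonds stand at the transition state? At the transition state the two forming bonds stand, on average, at 22% of their change in bond order; under 40% counts as early and over 60% as late, so it is early; the per cent of the stretch measures something else, the place on the way. The path runs in one stage.

On the product side of the transition state, the bonds to look at are again N8-C3 and N6-C5. The point at 76% of the stretch of the path in which the bonds change has an electronic energy at B3LYP-D3(BJ)/def2-SVP in the gas phase of 22.1 kcal/mol below the complex of the two partners, with 1.73 Å for N8-C3 (bond order 0.89), 1.59 Å for N6-C5 (1.03). From the point at 76% of that stretch the energy has 49.0 kcal/mol yet to fall to the minimum at the product end of the path. The calculation finds a reaction energy that comes to -71.1 kcal/mol in electronic energy between the minima at the two ends of the path at B3LYP-D3(BJ)/def2-SVP in the gas phase.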